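From `COC[C@@H:8](C)[CH2:7][N+:4](C)(C)[O-:6]>>COC[C:8](C)=[CH2:7].C[N:4](C)[OH:6]` you can read the bonds that have to be made and broken: H8-O6 forms, while H8-C8 and C7-N4 break. The step drawn here, read from left to right, is a Cope elimination.

What is the starting molecule? It is `COC[C@@H:8](C)[CH2:7][N+:4](C)(C)[O-:6]`, an amine oxide, and this one molecule carries all the reacting atoms. Look at N4. It bears two methyl groups, the methylene carbon C7 and the oxygen O6. The drawing gives N4 a formal plus charge and O6 a formal minus charge. O6 is bonded to N4 alone.

Where does H8 sit? On C8, the carbon next to C7. As drawn, C8 is a stereocentre with four different substituents: H8, C7, a methyl group and a methoxymethyl group. C7 links C8 to N4 and carries two hydrogens of its own. Those two hydrogens stand outside the list of changing bonds, as do the ether oxygen and the methyl groups on N4.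

Which atoms are involved, then? Four heavy atoms and one hydrogen: O6, N4, C7, C8 and H8.

What comes out? Two molecules, `[CH2:7]=[C:8](C)COC` and `C[N:4](C)[OH:6]`. C8-C7 rises to a double bond. C7 is now a terminal methylene, and C8 bears the methyl and methoxymethyl groups and is no longer a stereocentre. The former H8 now stands on O6, which gives a hydroxyl group on a neutral N4 with its two methyl groups, and the formal charges are gone.

B3LYP-D3(BJ)/def2-SVP, gas phase, for energies, geometries and harmonic frequencies alike; in this class one molecule passes through the saddle point, and both barriers count from the reactant at its lowest located minimum. Vibrations keep half a quantum each even at absolute zero: the zero-point energy; its change on the way to the saddle point goes into the barrier. 19.0 kcal/mol in electronic energy, 14.4 kcal/mol with zero-point energy: a correction of -4.6 kcal/mol. Four in five of 63 counted reactions of the class show a correction from -4.8 kcal/mol to -3.5 kcal/mol, median -4.3 kcal/mol. Taking 4.3 kcal/mol off the electronic barrier of each of these reactions gave the one with zero-point energy to within 0.8 kcal/mol in at least four cases in five: the margin to keep. Here: 14.7 kcal/mol with the median correction, 14.4 kcal/mol by the calculation: 0.3 kcal/mol apart, inside the margin. This step's electronic barrier is better taken from ωB97M-V/def2-TZVP, which on the same geometries gives 28.8 kcal/mol.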